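`C[C@@:1](C1OCCO1)([CH2:5][CH:6]=[CH2:8])[CH:7]=[CH2:4]`

One bond has to be made and one has to be cut. C8-C4 forms. C5-C1 breaks. I start from `C[C@@:1](C1OCCO1)([CH2:5][CH:6]=[CH2:8])[CH:7]=[CH2:4]` and read where these atoms sit. C1 is the quaternary carbon. It carries a methyl group, the dioxolane ring, the vinyl group C7 and C4, and the allyl chain C5, C6 and C8. C4 and C8 are the two terminal methylene ends. Joining them ties the vinyl end to the allyl end.

Now the four bonds in between. C6-C5 rises to a double bond. C1-C7 rises to a double bond. C8-C6 drops to a single bond. C7-C4 drops to a single bond. I write down what that leaves: `C/[C:1](C1OCCO1)=[CH:7]/[CH2:4][CH2:8][CH:6]=[CH2:5]`. C1 is now an alkene carbon and still holds the methyl group and the dioxolane ring. The chain runs from C7 through C4 and C8 to the new terminal alkene at C6 and C5.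

At the saddle point the reacting atoms C1, C7, C4, C8, C6 and C5 form a ring of six atoms, and the shape found for it is a boat.

How high is this saddle point above the starting diene? And what does the number become when other levels are put on the same set of optimised geometries? I need a convention: the level is B3LYP-D3(BJ)/def2-SVP in the gas phase and the energies are given in electronic energy, unless something else is named; a barrier is counted from the reactant at its lowest located minimum.

I begin with the geometry's own level, where the saddle point has a barrier of 40.1 kcal/mol in electronic energy above the reactant at its lowest located minimum at B3LYP-D3(BJ)/def2-SVP in the gas phase. For the two sides of the step I note a reaction energy in electronic energy between the separate, relaxed molecules of the two sides at B3LYP-D3(BJ)/def2-SVP in the gas phase that comes to -0.1 kcal/mol.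

Next, the level that shares its functional name. On the same geometries the step has a barrier of 42.6 kcal/mol in electronic energy above the reactant at its lowest located minimum at B3LYP/6-31G(d)//B3LYP-D3(BJ)/def2-SVP in the gas phase. As a shift, set against B3LYP-D3(BJ)/def2-SVP, B3LYP/6-31G(d)//B3LYP-D3(BJ)/def2-SVP raises the barrier, counted from the reactant at its lowest located minimum, by 2.5 kcal/mol, both in electronic energy in the gas phase.

Then the two levels of the second functional name, one basis set at a time. I get a barrier of 43.5 kcal/mol in electronic energy above the reactant at its lowest located minimum at PBE0-D3(BJ)/def2-SVP//B3LYP-D3(BJ)/def2-SVP in the gas phase. Here, set against B3LYP-D3(BJ)/def2-SVP, PBE0-D3(BJ)/def2-SVP//B3LYP-D3(BJ)/def2-SVP raises the barrier, counted from the reactant at its lowest located minimum, by 3.4 kcal/mol, both in electronic energy in the gas phase. With the other basis set, set against B3LYP-D3(BJ)/def2-SVP, PBE0-D3(BJ)/def2-TZVP//B3LYP-D3(BJ)/def2-SVP raises the barrier, counted from the reactant at its lowest located minimum, by 2.7 kcal/mol, both in electronic energy in the gas phase.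

One level remains. It comes out with a barrier of 46.6 kcal/mol in electronic energy above the reactant at its lowest located minimum at M06-2X/def2-TZVP//B3LYP-D3(BJ)/def2-SVP in the gas phase. For the shift, set against B3LYP-D3(BJ)/def2-SVP, M06-2X/def2-TZVP//B3LYP-D3(BJ)/def2-SVP raises the barrier, counted from the reactant at its lowest located minimum, by 6.5 kcal/mol, both in electronic energy in the gas phase.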